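`COC/[C:7](C)=[S+:2]/[O-:9].CC(=O)[C:5]#[CH:3]`

I start with what is drawn. C7 carries a methyl group and a methoxymethyl group. It is double-bonded to S2, which carries a formal plus charge and holds O9 with a formal minus charge. In the other molecule, C5 carries the acetyl group and C3 is the open end of the triple bond, with one hydrogen. I write the whole thing out: `COC/[C:7](C)=[S+:2]/[O-:9].CC(=O)[C:5]#[CH:3]>>COC[C@:7]1(C)[S:2][O:9][CH:3]=[C:5]1C(C)=O`. The step drawn here, read from left to right, is a 1,3-dipolar cycloaddition of a sulfine (a thiocarbonyl oxide) to an alkyne.

Now I read the changes off the drawing. C7-C5 forms and O9-C3 forms. C5-C3 drops to a double bond and C7-S2 drops to a single bond. The product is a five-membered ring of C7, S2, O9, C3 and C5.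

How high is the climb? The forecaster reasoned that the ketone on C5 made the alkyne a good acceptor. It reasoned that the sulfine was a fairly reactive dipole with a small gap to such an acceptor. The barrier should then lie below what an unactivated alkyne would demand. And the energy of the whole step? The forecaster argued that two new single bonds and a double bond conjugated with the acetyl group should repay the lost triple bond and the weak sulfur-oxygen system. The step would then run downhill.

I need a number now. The level is ωB97M-V/def2-TZVP//B3LYP-D3(BJ)/def2-SVP in the gas phase and the energies are given in electronic energy, unless something else is named; a barrier is counted from the separated molecules. I begin with bare electronic energy, and the calculation gives a 17.2 kcal/mol barrier in electronic energy above the separated molecules at ωB97M-V/def2-TZVP//B3LYP-D3(BJ)/def2-SVP in the gas phase. The blind forecast of 14.0 kcal/mol for the barrier in electronic energy above the separated molecules at ωB97M-V/def2-TZVP//B3LYP-D3(BJ)/def2-SVP in the gas phase lies 3.2 kcal/mol under the calculated value.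

I fix that as my reference and go through the kinds of energy one at a time. Zero-point energy comes next, and I write down an 18.4 kcal/mol barrier in electronic energy with zero-point energy above the separated molecules at ωB97M-V/def2-TZVP//B3LYP-D3(BJ)/def2-SVP in the gas phase.

The enthalpy of activation is the enthalpy difference between the saddle point and the starting point, with zero-point and thermal vibrational energy included. For this step I get a 17.6 kcal/mol barrier in enthalpy above the separated molecules at ωB97M-V/def2-TZVP//B3LYP-D3(BJ)/def2-SVP in the gas phase.

Free energy is the next kind, and I note a 32.1 kcal/mol barrier in free energy (harmonic, 1 atm) above the separated molecules at ωB97M-V/def2-TZVP//B3LYP-D3(BJ)/def2-SVP in the gas phase. Treating the low modes after Grimme leaves me with a 32.5 kcal/mol barrier in free energy (low modes after Grimme, 1 atm) above the separated molecules at ωB97M-V/def2-TZVP//B3LYP-D3(BJ)/def2-SVP in the gas phase. I switch the standard state and arrive at a 30.2 kcal/mol barrier in free energy (harmonic, 1 M) above the separated molecules at ωB97M-V/def2-TZVP//B3LYP-D3(BJ)/def2-SVP in the gas phase. With both changes at once I have a 30.6 kcal/mol barrier in free energy (low modes after Grimme, 1 M) above the separated molecules at ωB97M-V/def2-TZVP//B3LYP-D3(BJ)/def2-SVP in the gas phase.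

So far every count has started from the separated molecules. I now take the other zero and count a 23.7 kcal/mol barrier in electronic energy above the complex of the two partners at ωB97M-V/def2-TZVP//B3LYP-D3(BJ)/def2-SVP in the gas phase. The same complex, with low modes after Grimme, gives me a 25.3 kcal/mol barrier in free energy (low modes after Grimme, 1 atm) above the complex of the two partners at ωB97M-V/def2-TZVP//B3LYP-D3(BJ)/def2-SVP in the gas phase. Counted from the complex of the two partners the barrier in electronic energy at B3LYP-D3(BJ)/def2-SVP in the gas phase is 11.4 kcal/mol higher than counted from the separated molecules. Keep basis-set superposition in mind: with a double-zeta basis, partners that sit close use each other's basis functions, so the complex and the saddle point both come out a few kcal/mol too low relative to the separated molecules.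

Now I turn to where the step leads. I note a reaction energy of -50.0 kcal/mol in electronic energy between the minima at the two ends of the path at ωB97M-V/def2-TZVP//B3LYP-D3(BJ)/def2-SVP in the gas phase. I add a reaction energy of -58.2 kcal/mol in electronic energy between the minima at the two ends of the path at B3LYP-D3(BJ)/def2-SVP in the gas phase. I also take a reaction energy of -57.9 kcal/mol in electronic energy between the separate, relaxed molecules of the two sides at ωB97M-V/def2-TZVP//B3LYP-D3(BJ)/def2-SVP in the gas phase. The blind forecast of -40.0 kcal/mol for the reaction energy in electronic energy between the separate, relaxed molecules of the two sides at ωB97M-V/def2-TZVP//B3LYP-D3(BJ)/def2-SVP in the gas phase lies 17.9 kcal/mol over the calculated value.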